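`CC(C)(C)O[C:5]1=[CH:1][CH:6]=[CH:4][CH2:2][S:8]1`

What barrier, what S8-C2 distance at the transition state and what position of that transition state on the path belong to the step `CC(C)(C)O[C:5]1=[CH:1][CH:6]=[CH:4][CH2:2][S:8]1>>CC(C)(C)O[C:5](/[CH:1]=[CH:6]\[CH:4]=[CH2:2])=[S:8]`?

The forecaster thought of one cyclic reorganisation, with every ring atom taking part. As drawn, from left to right, this step is a six-electron ring opening of a 2H-thiopyran, in which the bond from sulfur to the saturated ring carbon breaks, to an open-chain thiocarbonyl compound with a cis middle double bond. The forecaster reasoned that C5 and S8 would become a thiocarbonyl while the four carbons C1, C6, C4 and C2 would become a conjugated diene.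

The tert-butoxy group on C5 should matter through the lone pair on its oxygen. The forecaster argued that this lone pair would stabilise the emerging thiocarbonyl carbon, and that the barrier should come down somewhat against a bare thiopyran. Against this, the forecaster judged thiocarbonyl pi bonds to be weak. Trading a carbon-sulfur sigma bond for a carbon-sulfur pi bond should therefore be unfavourable, so the opening should run uphill overall. The forecaster inferred that the barrier would exceed that of the analogous oxygen pyran, which was thought to open easily. The forecaster concluded that a single estimate for the barrier could be drawn from these two effects.

For the geometry, the forecaster assumed that S8-C2 would start as a normal carbon-sulfur single bond, long and soft. It reasoned that a breaking single bond in such an opening should stretch by a fixed share of its starting length, and that this share should give the estimate of the distance. The forecaster argued that bond breaking and pi reorganisation should run in concert, and that the reaction should be only moderately uphill. The forecaster concluded that the transition state would be central.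

Now to the calculation, and to the breaking bond. The optimised structures have an S8-C2 distance of 1.84 Å at the reactant end of the path and an S8-C2 distance of 2.44 Å at the transition state. The forecast of 2.35 Å for S8-C2 came out 0.09 Å too short, which counts as a hit.

Energy is the next matter. The setting, unless another is named: electronic energy, B3LYP-D3(BJ)/def2-TZVP//B3LYP-D3(BJ)/def2-SVP, the gas phase, with a barrier measured from the minimum at the reactant end of the path. The opening comes to a 10.9 kcal/mol reaction energy between the minima at the two ends of the path, in electronic energy at B3LYP-D3(BJ)/def2-TZVP//B3LYP-D3(BJ)/def2-SVP in the gas phase. The step carries a 20.7 kcal/mol barrier above the minimum at the reactant end of the path, in electronic energy at B3LYP-D3(BJ)/def2-TZVP//B3LYP-D3(BJ)/def2-SVP in the gas phase. The blind forecast of 27.0 kcal/mol for the barrier in electronic energy above the minimum at the reactant end of the path at B3LYP-D3(BJ)/def2-TZVP//B3LYP-D3(BJ)/def2-SVP in the gas phase came out 6.3 kcal/mol too high.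

The path runs in one stage. The charges are IAO charges and the bond orders are of Wiberg's kind, in the IAO basis, at B3LYP-D3(BJ)/def2-SVP. The saddle point of the opening has an S8-C2 bond order of 0.40 at the transition state. In the carbon chain the same structure carries a C2-C4 bond order of 1.47, a C6-C1 bond order of 1.45 and a C4-C6 bond order of 1.37. At C5, which bears the oxygen, it has an S8-C5 bond order of 1.37 and a C1-C5 bond order of 1.29.

The two ends of the breaking bond carry charge as well, with 0.13 e on S8 at the reactant end of the path and -0.12 e on S8 at the transition state. On the carbon side stand -0.31 e on C2 at the reactant end of the path and -0.20 e on C2 at the transition state.

There remains the position of the transition state on the path. S8-C2 stands at 63% of its change in bond order. The blind forecast that the transition state would be central does not hold: this is a late transition state.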